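In `CO[C@H]1[C@@H](C#N)[C@:1]2(C)[N:7]=[N:3][C@H:6]1[N:8]=[N:5]2>>CO[C@H]1[C@@H](C#N)[C:1](C)=[N:7][N:3]=[CH:6]1.[N:8]#[N:5]`, C1 carries a methyl group and no hydrogen, and its ring neighbour is the carbon bearing the cyano group. C6 carries one hydrogen, and its ring neighbour is the carbon bearing the methoxy group. Those two substituted carbons are bonded to each other, and each of them also carries one hydrogen. Three links run between C1 and C6 in the reactant. The two substituted carbons make up the first link. The second is the pair N7 and N3, joined by a double bond, and the third is the pair N5 and N8, also joined by a double bond. C1 holds N7 and N5, while C6 holds N3 and N8. Two bonds break in this step, C1-N5 and N8-C6, and N5 and N8 leave as dinitrogen, with a triple bond between them. In the remaining molecule, C1-N7 rises to a double bond, C6-N3 rises to a double bond, and N3-N7 drops to a single bond. That molecule is a single ring of six atoms, four carbons and two nitrogens. Of this reaction's class 30 reactions are computed by us and summarised on a card (the numbers of one class's reactions, counted together); each is, as drawn, a retro-Diels-Alder loss of dinitrogen from the bridged adduct of an azine and an alkene or allene; without exception they start from the adduct of 3-methyl-1,2,4,5-tetrazine and a 1,2-disubstituted alkene. Measured from the minimum at the reactant end of the path, every barrier here is an electronic energy at ωB97M-V/def2-TZVP//B3LYP-D3(BJ)/def2-SVP in the gas phase. From 11.4 kcal/mol to 13.0 kcal/mol run the middle eight tenths of the card's barriers; the median of all is 12.0 kcal/mol. The card's test on itself: each member is left out in turn and given the median of the others; the mean absolute error is 0.6 kcal/mol, and 100% of the estimates lie within two kcal/mol. The other members' median gives this reaction 12.1 kcal/mol. The barrier that the calculation finds for this reaction is 11.4 kcal/mol. Among the card's barriers this one lies at the lower edge of the span that holds eight of ten, within 0.1 kcal/mol of that end. By 0.7 kcal/mol the estimate is too high: a miss about as large as the card's mean error, 0.6 kcal/mol. The card tells the two breaking bonds by their length: in each of its reactions the shorter one and the longer one; at the saddle point, for the shorter breaking bond (N8-C6 here) the card's middle eight tenths run from 1.77 Å to 1.81 Å, the card's estimate is 1.79 Å, the calculated length 1.78 Å; for the longer breaking bond (C1-N5 here) the card's middle eight tenths run from 1.81 Å to 1.85 Å, the card's estimate is 1.83 Å, the calculated length 1.82 Å.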